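Look at the two reactants before anything else. Both are the same molecule, `O=C=CF`, and you can read off each one a cumulated chain: an oxygen doubly bonded to a central carbon, which is doubly bonded to an end carbon carrying one hydrogen and one fluorine. With labels, one partner is `O=[C:9]=[CH:7]F` and the other is `O=[C:8]=[CH:3]F`. In them C9 and C8 are the carbonyl carbons, while C7 and C3 are the fluorine-bearing ends. The product, `O=[C:9]1[C@@H:7](F)[C:8](=O)[C@@H:3]1F`, is a four-membered ring of carbons with two carbonyl groups opposite each other and a fluorine on each of the remaining ring carbons.

Which bonds must change? C7-C8 forms and C9-C3 forms, each joining the fluorinated end of one partner to the carbonyl carbon of the other. Inside each partner, C7-C9 drops to a single bond, and C3-C8 drops to a single bond.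

What would you say from the drawings alone? A forecaster who saw only the structures reasoned that the two new bonds, though alike on paper, should not be made symmetrically. It reasoned that the end carbon of one partner would attack the central carbon of the other, and that ring closure would come only once that contact was largely made. The forecaster committed to C7-C8 changing ahead of C9-C3, and it pictured a path that would run in two stages through one saddle point. The forecaster thought that building the small ring would demand much bending of both partners, so the barrier should be high. It judged that the saddle point should be central between the two ends.

Now walk the path with me. Two conventions come ahead of the numbers: the bond orders are of Wiberg's kind, in the IAO basis, and barriers are counted from the complex of the two partners; unless something else is named they are given in electronic energy, in the gas phase, at B3LYP-D3(BJ)/def2-SVP.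

Start at the reactant end and look at the two carbon-carbon gaps. There, 1% into the stretch of the path in which the bonds change, the electronic energy at B3LYP-D3(BJ)/def2-SVP in the gas phase stands at 4.6 kcal/mol above the complex of the two partners; C7-C8 is 2.46 Å long (bond order 0.10), C9-C3 is 3.05 Å long (0.01).

How high is the top? The climb comes out as a barrier in electronic energy above the complex of the two partners at B3LYP-D3(BJ)/def2-SVP in the gas phase that comes to 9.3 kcal/mol. Single points on the same geometries yield a barrier in electronic energy above the complex of the two partners at ωB97M-V/def2-TZVP//B3LYP-D3(BJ)/def2-SVP in the gas phase that comes to 11.5 kcal/mol. On the height, the blind forecast of 32.0 kcal/mol for the barrier in electronic energy above the complex of the two partners at B3LYP-D3(BJ)/def2-SVP in the gas phase came out 22.7 kcal/mol too high.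

Where on the path does that top sit? The calculation finds that the transition state lies at 19% of the stretch of the path in which the bonds change. The blind forecast that the transition state would be central does not hold: judged by how far the bond changes have come, the transition state is early.

Move on to the middle of the stretch and check both gaps again, along with the energy. Here 50% into the stretch of the path in which the bonds change, the electronic energy at B3LYP-D3(BJ)/def2-SVP in the gas phase stands at 1.5 kcal/mol above the complex of the two partners; C7-C8 is 1.57 Å long (bond order 0.85), C9-C3 is 2.44 Å long (0.37).

Do the two new bonds change one by one? Concerning the sequence, the blind forecast that C7-C8 would change before C9-C3 along the path holds: along the path C7-C8 changes before C9-C3.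

That leaves the shape of the path as a whole: the forecast that the path would run in two stages does not hold: the path has a single stage.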